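Look at what sits on the reacting atoms in `O=[C:3]1[CH:1]=[C:4](c2ccco2)[C@@H:8]1Cl>>O=[C:3]=[CH:1]/[C:4](c1ccco1)=[CH:8]\Cl`: C3 is the carbonyl carbon of the ring, C8 next to it bears a chlorine and a hydrogen, and C4, the other neighbour of C8, bears a furan ring. The step drawn here, read from left to right, is an electrocyclic ring opening of a cyclobutenone to a vinylketene. What makes up the ring? Four carbons run round it, C3, C1, C4 and C8, with a double bond between C1 and C4 and a hydrogen on C1. Which bond has to go? C3-C8 breaks, the single bond between the carbonyl carbon and the chlorine-bearing carbon, and the ring opens. What is new in `O=[C:3]=[CH:1]/[C:4](=[CH:8]\Cl)c1ccco1`? C3-C1 rises to a double bond, and C3 now bears two double bonds, one to oxygen and one to C1, as the central carbon of the ketene. C4-C8 rises to a double bond as well, and C1-C4 drops to a single bond. You now find C8 at the end of the chain, still bearing its chlorine and its hydrogen. On geometries from B3LYP-D3(BJ)/def2-SVP throughout: electronic energies in the gas phase, with barriers from the minimum at the reactant end of the path. This step's barrier is 31.4 kcal/mol at B3LYP-D3(BJ)/def2-SVP and 29.9 kcal/mol at B3LYP-D3(BJ)/def2-TZVP: it moves by -1.5 kcal/mol. The median move among 127 steps of its class computed alike is -1.4 kcal/mol; eight of ten moves range from -1.9 kcal/mol to -1.1 kcal/mol: this step lies inside that span. For a next step of this class computed alike, add the class's median to its barrier at B3LYP-D3(BJ)/def2-SVP and allow 0.5 kcal/mol either way for the barrier at B3LYP-D3(BJ)/def2-TZVP: the sum lay that near in eight of ten or more of the steps counted. Left as it stands, this step's 31.4 kcal/mol at B3LYP-D3(BJ)/def2-SVP lies 1.5 kcal/mol from its barrier at B3LYP-D3(BJ)/def2-TZVP; the sum with the median, 30.0 kcal/mol, is 0.1 kcal/mol off, within the allowance. This step is one of the 127 steps counted.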